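Here is the drawing I start from: `CC[N:1]=[N+:6]=[N-:3].CC(=O)OCC[C:4]#[CH:8]>>CC[n:1]1[n:6][n:3][cH:8][c:4]1CCOC(C)=O`. The forecaster thought first of two unactivated molecules that would have to be bent and brought together with no catalyst. The step drawn here, read from left to right, is a 1,3-dipolar cycloaddition of an azide to an alkyne. Partner A is `CC[N:1]=[N+:6]=[N-:3]`, which bears N1, N3 and N6, and partner B is `[CH:8]#[C:4]CCOC(C)=O`, which bears C4 and C8.

I read the atoms one by one. N1 carries the ethyl group. N3 is the bare terminal nitrogen. N6 stands between N1 and N3. C4 carries the chain that ends in the ester group. C8 is the other end of the triple bond and carries a hydrogen. N1-C4 forms. N3-C8 forms. So a ring closes, and the ring on the product side has five members. That settles the drawing.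

Before I touch a number, I walk through the reasoning from the structures alone. Barrier first. The forecaster judged the step to be kinetically demanding for that reason. It expected the ethyl group beside the chain to add a little to the barrier. It reasoned that the ester group should change the barrier little, because two saturated carbons would separate it from C4.

Lengths next. The forecaster mistook N3 for the more nucleophilic end of the azide, which is in fact the substituted nitrogen N1. It reasoned that C8 should be the more accessible and more electron-poor end of the triple bond, though the second point is probably mistaken, as an alkyl chain tends to make the terminal carbon the more electron-rich end. It concluded that N3-C8 would be appreciably shorter at the transition state, while N1-C4 would be longer.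

Then the look of the transition state. The forecaster pictured both forming bonds still far from their final lengths. It concluded that the transition state should be central, neither product-like nor reactant-like.

Now the calculation. I begin with the saddle point itself. It has a single imaginary frequency of 425i cm-1. The path runs in one stage. What moves in that mode? Of the stretching of the two forming bonds in the imaginary mode, N1-C4 makes up 32%. Of the stretching of the two forming bonds in the imaginary mode, N3-C8 makes up 68%.

Now the height. Energies are given in electronic energy at ωB97M-V/def2-TZVP//B3LYP-D3(BJ)/def2-SVP in the gas phase and a barrier is counted from the separated molecules, unless something else is named. A first figure for the climb is a 12.0 kcal/mol barrier above the separated molecules, in electronic energy at B3LYP-D3(BJ)/def2-SVP in the gas phase. The figure I commit to is a 19.1 kcal/mol barrier above the separated molecules, in electronic energy at ωB97M-V/def2-TZVP//B3LYP-D3(BJ)/def2-SVP in the gas phase. The blind forecast of 27.5 kcal/mol for the barrier in electronic energy above the separated molecules at ωB97M-V/def2-TZVP//B3LYP-D3(BJ)/def2-SVP in the gas phase turned out 8.4 kcal/mol too high. The step as a whole has a reaction energy that comes to -76.9 kcal/mol between the separate, relaxed molecules of the two sides, in electronic energy at ωB97M-V/def2-TZVP//B3LYP-D3(BJ)/def2-SVP in the gas phase.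

What does the climb consist of? I pull the two partners apart in thought. Partner A carries an electronic distortion energy of partner A of 18.5 kcal/mol at B3LYP-D3(BJ)/def2-SVP in the gas phase. Partner B carries an electronic distortion energy of partner B of 9.5 kcal/mol at B3LYP-D3(BJ)/def2-SVP in the gas phase. Against these stands an electronic interaction energy of -16.1 kcal/mol between the two distorted partners at the transition state at B3LYP-D3(BJ)/def2-SVP in the gas phase.

I turn to the orbitals next. The gap from the HOMO of partner A to the LUMO of partner B at B3LYP-D3(BJ)/def2-SVP, 7.3 eV, is larger than the gap from the HOMO of partner B to the LUMO of partner A at B3LYP-D3(BJ)/def2-SVP, 6.7 eV. The bond orders are of Wiberg's kind, in the IAO basis and the charges are IAO charges, at B3LYP-D3(BJ)/def2-SVP. And the charge between the partners? Partner A has taken up 0.03 e of charge at the transition state, and partner B has given up 0.03 e of charge at the transition state.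

Back to the geometry, one new bond at a time. The optimised structure has N1-C4 measuring 2.24 Å at the transition state. The forecast of 2.32 Å for N1-C4 turned out 0.08 Å too long, which counts as a hit. On the other side of the ring, I read N3-C8 measuring 2.10 Å. The forecast of 2.15 Å for N3-C8 turned out 0.05 Å too long, which counts as a hit. For comparison I go to the other end of the path, with N1-C4 measuring 1.36 Å at the product end of the path and N3-C8 measuring 1.36 Å.

Lengths alone leave one question open: how far have the bonds come? For that I need bond orders. The two new bonds show a bond order of 0.25 for N1-C4 at the transition state and a bond order of 0.33 for N3-C8. In the azide and the triple bond I find a bond order of 2.07 for N6-N3 and a bond order of 2.53 for C4-C8. N1-C4 has made 20% of its change in bond order. N3-C8 has made 24% of its change in bond order. The two forming bonds have made 22% of their change in bond order on average. The calculation assigns a synchronicity of 0.91 at the transition state. At the transition state, N3-C8 and N1-C4 are about equally far along.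

One thing remains, the place of the saddle point on the path. The blind forecast that the transition state would be central does not hold: the transition state is early.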